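Two bonds have to be made in `C=C[C:2]#[N+:6][O-:1].CO[C@@H](C)[CH:4]=[O:3]>>C=C[C:2]1=[N:6][O:1][C@H:4]([C@H](C)OC)[O:3]1`, C2-O3 and O1-C4, and none of the drawn bonds is broken outright.

The step drawn here, read from left to right, is a 1,3-dipolar cycloaddition of a nitrile oxide to a carbonyl group.

In the nitrile oxide the reacting unit runs C2, N6, O1: C2 is joined to N6 by a triple bond, N6 carries a formal positive charge, and O1, bound to N6 alone, carries a formal negative charge. Beyond that unit, C2 bears a vinyl group, whose carbon-carbon double bond stands unchanged on both sides of the arrow. The other molecule is an aldehyde. Its carbonyl carbon C4 is double-bonded to O3 and bears one hydrogen and a neighbouring carbon. That neighbouring carbon is a stereocentre, with a methyl group, a methoxy group and a hydrogen on it, and it keeps all three substituents throughout the step.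

C2 and C4 are the two carbons at which the new bonds end: C2 takes the carbonyl oxygen O3, and C4 takes the terminal oxygen O1 of the nitrile oxide. O3-C4 drops to a single bond, and C2-N6 stands as a double bond in the product. The new bonds close a five-membered ring of two carbons, two oxygens and one nitrogen, drawn with no formal charges. In this ring C2 bears the vinyl group, and C4 bears a hydrogen and the methoxy-bearing carbon and is drawn as a second stereocentre with a defined configuration.

On geometries from B3LYP-D3(BJ)/def2-SVP throughout: electronic energies in the gas phase, with barriers from the separated molecules. This step's barrier is 14.4 kcal/mol at B3LYP/def2-SVP and 7.8 kcal/mol at B3LYP-D3(BJ)/def2-SVP: it moves by -6.6 kcal/mol. In its class, 42 steps computed alike, the same change comes to -5.4 kcal/mol in the median and to between -6.5 kcal/mol and -4.8 kcal/mol in eight of ten: this step lies under the lower end of that span. A next step of this class computed alike: its barrier at B3LYP/def2-SVP plus the class's median, give or take 1.1 kcal/mol, is what to expect at B3LYP-D3(BJ)/def2-SVP: it held in eight of ten or more of these steps. For this step the sum is 9.0 kcal/mol and the barrier at B3LYP-D3(BJ)/def2-SVP 7.8 kcal/mol: 1.2 kcal/mol apart, outside the allowance; without the median added the miss is 6.6 kcal/mol; this step is itself among the 42 steps counted.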